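Which groups sit on or next to the reacting atoms in `Fc1cccc([C:6]([CH:9]=[CH2:4])=[N+:5]=[N-:3])c1>>Fc1cccc([C:6]2=[CH:9][CH2:4][N:3]=[N:5]2)c1`? C6 is the hub of the reactant. It carries the diazo group through N5, the vinyl group through C9, and an aryl ring. That aryl ring is a phenyl ring with one fluorine, placed meta to the ring carbon that is attached to C6.

What stands at the two ends? N3 is the terminal nitrogen of the diazo group and bears the formal minus charge, while N5 beside it bears the formal plus charge. C4 is the methylene end of the vinyl group, with two hydrogens and no substituent. C9 carries one hydrogen. Read as a chain, C4, C9, C6, N5 and N3 make five atoms in a row, with the aryl ring on the middle atom as the only substituent.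

What does the product look like? In `Fc1cccc([C:6]2=[CH:9][CH2:4][N:3]=[N:5]2)c1` the same five atoms make up a five-membered ring, and the formal charges are gone. The aryl ring still stands on C6, and C4 is now a ring methylene between C9 and N3.

As drawn, from left to right, this step is a 1,5-electrocyclisation of a vinyldiazo compound to a 3H-pyrazole.

Which bonds change between these two structures? C4-N3 forms, and it is the one new bond: it joins the two ends of the chain and closes the ring. As drawn, no bond breaks. C4-C9 drops to a single bond, and so does C6-N5. C9-C6 rises to a double bond. The carbon-carbon double bond of the drawing thus changes place within the same three carbons, from the vinyl end to the aryl-bearing carbon.

What surrounds the new bond? On the carbon side, C4 holds its two hydrogens and C9. On the nitrogen side, N3 holds only N5. The fluorinated aryl ring stands on C6, two bonds from C4 through C9 and two bonds from N3 through N5, in the reactant and in the product alike.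

The path was followed from the saddle point down to both ends. How far along it does the saddle point of this step lie, and where does that place the step among its like?

Counted from the minimum at the reactant end of the path, the energies are electronic, at B3LYP-D3(BJ)/def2-SVP in the gas phase; how far a bond has come is measured by the share made of its change in Wiberg bond order from end to end of the path. 23.9 kcal/mol up to the saddle point, -8.4 kcal/mol from end to end of the path. The saddle point has C4-N3 at 2.20 Å (bond order 0.44).

39%: so far the forming bond has come at the saddle point; over 58 steps of the class, computed alike, the median is 41%, and the middle eight tenths run from 38% to 43%: this step lies at the lower edge of that span. Cut in two at their median reaction energy, -2.4 kcal/mol, these steps part so: the half with the lower reaction energies has its saddle points at a median of 40%, the other half at 42%: in this class the bonds have come less far at the saddle points of the steps with the lower reaction energies; this step is of the half with the lower reaction energies. Three classes computed alike, in the order of their median reaction energies, each with that median and with the median of how far the bonds have come at its saddle points: 123 steps of the kind a 1,3-dipolar cycloaddition of an azomethine ylide to an alkyne: -67.2 kcal/mol, 21%; 43 steps of the kind a retro-Diels-Alder loss of an alkene from a bicyclooctadiene to an arene: -10.3 kcal/mol, 50%; this step's own class, 58 steps: -2.4 kcal/mol, 41%. At the more reliable ωB97M-V/def2-TZVP the median reaction energy for this step's class would be about -9 kcal/mol in place of -2.4 kcal/mol.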